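What sits on the reacting atoms? In propene, `C[CH:8]=[CH2:4]`, C8 carries the methyl group and one hydrogen, and C4 is the methylene end of the carbon-carbon double bond. In ethylene glycol, `O[CH2:5][CH2:9][OH:6]`, C5 and C9 are two methylene carbons joined to each other. C5 carries a hydroxyl group whose atoms stay as drawn on both sides of the step. C9 carries O6, and O6 carries H6.

What is the whole step as drawn? It reads `C[CH:8]=[CH2:4].O[CH2:5][CH2:9][OH:6]>>[O:6]=[CH2:9].C[CH:8]([CH3:4])[CH2:5]O`. The steps of its class are taken from two public data sets and computed anew: those in which the same pattern of bonds between the same elements forms, breaks and changes in order.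

Which bonds change? Two bonds form and two break. H6 passes from O6 to C4: the O6-H6 bond breaks and the H6-C4 bond forms. C5 passes from C9 to C8: the C9-C5 bond breaks and the C5-C8 bond forms. C9-O6 rises to a double bond, and C8-C4 drops to a single bond.

How are the reacting atoms linked at the saddle point? They form a ring of six atoms there, running O6, H6, C4, C8, C5, C9 and back to O6. Each of the six changing bonds is one side of that ring.

What is new in the products? Two molecules leave the step. C9 and O6 are now formaldehyde, `[CH2:9]=[O:6]`, with C9 still bearing its two hydrogens. The other product is isobutanol, `C[CH:8]([CH3:4])[CH2:5]O`. In it C8 bears its methyl group, its one hydrogen, C4 and C5; C4 has become a second methyl group, and C5 is a methylene carbon with the hydroxyl group.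

Counted from the separated molecules: electronic energies, gas phase, geometries from B3LYP-D3(BJ)/def2-SVP throughout.

This step's barrier reads 92.1 kcal/mol at M06-2X/def2-TZVP and 91.8 kcal/mol at ωB97M-V/def2-TZVP, a move by -0.3 kcal/mol. Eight of ten of the 68 steps of its class computed alike show a move between -1.1 kcal/mol and +1.4 kcal/mol, with a median of -0.3 kcal/mol: this step lies inside that span. The class's median move, -0.3 kcal/mol, is small: what counts on a next step of this class computed alike is the allowance: the barrier at M06-2X/def2-TZVP with the median added came within 1.7 kcal/mol of the barrier at ωB97M-V/def2-TZVP in eight of ten or more of these steps. For this step the sum is 91.8 kcal/mol and the barrier at ωB97M-V/def2-TZVP 91.8 kcal/mol: 0.0 kcal/mol apart, within the allowance; without the median added the miss is 0.3 kcal/mol; this step is one of the 68 steps counted.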